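You can read the groups on the reacting atoms straight off the drawing: `C/[C:8](N)=[N:2]\[C@H:6](N)[N:5](C)C>>C[C@@:8](N)(/[N:2]=[CH:6]/N)[N:5](C)C`. The steps of one class all share one pattern of changing bonds between the same elements; in this step a carbon-nitrogen bond forms, a carbon-nitrogen bond breaks, a carbon-nitrogen single bond becomes a double bond and a carbon-nitrogen double bond becomes a single bond; the members are steps that start from one molecule, taken from a public data set and computed anew. In the steps of one class the same bonds change and the same ones share an atom; the members have at most 10 non-hydrogen atoms.

What do you see at C8? A methyl group, an amino group and a double bond to N2. And at C6, on the other side of N2? A hydrogen, an amino group, a single bond to N2 and a dimethylamino group, attached through N5. The reactant is a neutral open chain with C6 as its stereocentre, and the product is a neutral open chain too.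

Which bonds change? C6-N5 breaks and N5-C8 forms, so the dimethylamino group passes from C6 over to C8, across N2. C8-N2 drops to a single bond, and C6-N2 rises to a double bond. At the saddle point, N5, C6, N2 and C8 form a ring of four atoms.

What is new in the product? C8 is now the stereocentre, and it bears three nitrogens and a methyl group. C6 now bears a hydrogen and an amino group beside its double bond to N2.

Both barriers are electronic energies in the gas phase, counted from the minimum at the reactant end of the path, on geometries from B3LYP-D3(BJ)/def2-SVP. At M06-2X/def2-TZVP this step's barrier is 52.3 kcal/mol, at ωB97M-V/def2-TZVP 51.2 kcal/mol: a move by -1.1 kcal/mol. Of its class 116 steps are computed alike: for them that move has a median of -1.6 kcal/mol, and eight of ten lie between -2.4 kcal/mol and -0.6 kcal/mol: this step lies inside that span. For a next step of this class computed alike, add the class's median to its barrier at M06-2X/def2-TZVP and allow 1.0 kcal/mol either way for the barrier at ωB97M-V/def2-TZVP: eight of ten or more of the counted steps lay inside. With nothing added this step's barriers at M06-2X/def2-TZVP and at ωB97M-V/def2-TZVP lie 1.1 kcal/mol apart; adding the median gives 50.7 kcal/mol and leaves 0.5 kcal/mol: within the allowance. This step belongs to the 116 steps counted.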